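`O=[S:3](C(F)F)C(F)F.O=[N+]([O-])c1cccc([C:6](=[O:9])[O:2][OH:7])c1`

Let us start with what sits on the reacting atoms. S3 carries an oxygen and two difluoromethyl groups. On the other molecule, C6 carries O9 by a double bond, O2 by a single bond, and a benzene ring with a nitro group on it; O2 is bonded to O7, and O7 carries H7. We write the step out in full: `O=[S:3](C(F)F)C(F)F.O=[N+]([O-])c1cccc([C:6](=[O:9])[O:2][OH:7])c1>>O=[S:3](C(F)F)(C(F)F)=[O:7].O=[N+]([O-])c1cccc([C:6]([OH:9])=[O:2])c1`. Two bonds form, S3-O7 and H7-O9, and two break, O7-H7 and O7-O2. On the acid side, C6-O9 drops to a single bond and O2-C6 rises to a double bond. O7 ends up on S3, and H7 ends up on O9.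

The step drawn here, read from left to right, is an oxidation of a sulfoxide to a sulfone by a peracid. The barrier is computed for the neutral sulfoxide and the neutral peracid in the gas phase, so it gives no rate, and this step alone does not show how a sulfoxide compares with its sulfide.

The saddle point and the minima on both sides are optimised at B3LYP-D3(BJ)/def2-SVP, and every other level we take up is a single point on those geometries. How high does the saddle point stand above the two molecules? And how far does that number differ from level to level while the geometries stay put?

Unless something else is named, an energy here is an electronic energy at B3LYP-D3(BJ)/def2-SVP in the gas phase and a barrier is counted from the separated molecules. For the climb to the saddle point the calculation gives a 10.8 kcal/mol barrier at B3LYP-D3(BJ)/def2-SVP in the gas phase, in electronic energy, above the separated molecules. From left to right the step carries a reaction energy of -48.8 kcal/mol at B3LYP-D3(BJ)/def2-SVP in the gas phase, in electronic energy, between the separate, relaxed molecules of the two sides.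

We keep the basis set of the geometry and ask what comes next. The saddle point now stands at a 14.6 kcal/mol barrier at B3LYP/def2-SVP//B3LYP-D3(BJ)/def2-SVP in the gas phase, in electronic energy, above the separated molecules. Across the whole step we find a reaction energy of -48.0 kcal/mol at B3LYP/def2-SVP//B3LYP-D3(BJ)/def2-SVP in the gas phase, in electronic energy, between the separate, relaxed molecules of the two sides. Going from B3LYP-D3(BJ)/def2-SVP to B3LYP/def2-SVP//B3LYP-D3(BJ)/def2-SVP, in electronic energy in the gas phase, raises the barrier, counted from the separated molecules, by 3.8 kcal/mol.

Now we take a different basis set. This time the climb comes out as a 13.9 kcal/mol barrier at B3LYP/6-31G(d)//B3LYP-D3(BJ)/def2-SVP in the gas phase, in electronic energy, above the separated molecules. The full step carries a reaction energy of -50.5 kcal/mol at B3LYP/6-31G(d)//B3LYP-D3(BJ)/def2-SVP in the gas phase, in electronic energy, between the separate, relaxed molecules of the two sides. Going from B3LYP-D3(BJ)/def2-SVP to B3LYP/6-31G(d)//B3LYP-D3(BJ)/def2-SVP, in electronic energy in the gas phase, raises the barrier, counted from the separated molecules, by 3.1 kcal/mol.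

What do we see with a different functional and a different basis set at once? The calculation has a 28.2 kcal/mol barrier at M06-2X/def2-TZVP//B3LYP-D3(BJ)/def2-SVP in the gas phase, in electronic energy, above the separated molecules. For the whole step there stands a reaction energy of -63.9 kcal/mol at M06-2X/def2-TZVP//B3LYP-D3(BJ)/def2-SVP in the gas phase, in electronic energy, between the separate, relaxed molecules of the two sides. Going from B3LYP-D3(BJ)/def2-SVP to M06-2X/def2-TZVP//B3LYP-D3(BJ)/def2-SVP, in electronic energy in the gas phase, raises the barrier, counted from the separated molecules, by 17.4 kcal/mol.

One further functional remains on the board, with a basis set of its own. Here the climb is a 23.1 kcal/mol barrier at ωB97X-D/6-311+G(d,p)//B3LYP-D3(BJ)/def2-SVP in the gas phase, in electronic energy, above the separated molecules. The step from left to right carries a reaction energy of -52.2 kcal/mol at ωB97X-D/6-311+G(d,p)//B3LYP-D3(BJ)/def2-SVP in the gas phase, in electronic energy, between the separate, relaxed molecules of the two sides. Going from B3LYP-D3(BJ)/def2-SVP to ωB97X-D/6-311+G(d,p)//B3LYP-D3(BJ)/def2-SVP, in electronic energy in the gas phase, raises the barrier, counted from the separated molecules, by 12.3 kcal/mol. Outside that comparison, ωB97M-V/def2-TZVP, which benchmarks usually find more accurate, gives this step a barrier of 24.6 kcal/mol on the same geometries.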